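Question: for the insertion of a carbon-nitrogen double bond into a carbon-carbon single bond, written as `C[C:8](C)=[NH:2].[H]/N=[CH:7]/[CH:1]=O>>[H]/N=[CH:7]/[C:8](C)(C)[NH:2][CH:1]=O`, how high is the barrier, and what does the transition state look like?

On seeing the structures, the forecaster thought of an insertion, in which one molecule would wedge its double bond between two neighbouring carbon atoms of the other. The drawn structures set the frame for this. Partner A is `[H]/N=[CH:7]/[CH:1]=O`, which bears C1 and C7, and partner B is `C[C:8](C)=[NH:2]`, which bears N2 and C8. In the product, C8 is joined to C7 and N2 is joined to C1. The link between C1 and C7 is gone. C8 keeps its two methyl groups, and C1 keeps its oxygen atom and its hydrogen atom, and C1 ends as a formyl group on nitrogen. The reacting atoms C1, C7, C8 and N2 form a ring of four atoms at the transition state.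

The forecaster reasoned that a ring of four reacting atoms would give poor overlap, and it expected nothing in these molecules to ease that. It thought that the two methyl groups would make C8 a poor partner for bonding to C7. Some help was expected from polarity: the forecaster pictured the nitrogen atom of the one molecule as a nucleophile toward the formyl carbon of the other. It reasoned further that the conjugated molecule could take up electron density at C7 while the old carbon-carbon bond loosens. The forecaster judged the payoff for giving up a carbon-carbon single bond to be an amide and a new tetrasubstituted carbon only, so the driving force should be small in its view. From all this the barrier was expected to lie above that of ordinary additions. For the geometry, the forecaster expected the breaking bond to be stretched and the new carbon-carbon bond to be longer still, since the carbon with the two methyl groups should arrive late. It assumed that the bonds would change to a like degree, and it assumed a reaction energy tilted to neither side, so the transition state should sit in the middle of the path.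

Now to the computed saddle point, beginning with its geometry. The new carbon-carbon contact comes out as C8-C7 at 2.21 Å at the transition state, against C8-C7 at 1.53 Å at the product end of the path. The blind forecast of 2.15 Å for C8-C7 at the transition state is 0.06 Å shorter than the calculated value and counts as a hit. The bond that gives way starts as C1-C7 at 1.50 Å at the reactant end of the path, and the optimised structure has C1-C7 at 1.86 Å at the transition state. On this distance, the forecast of 1.98 Å for C1-C7 is 0.12 Å longer than the calculated value and counts as a hit. The third contact of the ring appears as N2-C1 at 1.55 Å, and it ends as N2-C1 at 1.36 Å at the product end of the path. The motion across the saddle point belongs to a single imaginary frequency of 680i cm-1, and within it C1-C7 makes up 54% of the stretching of the three forming and breaking bonds in the imaginary mode.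

The energy is the next matter, and it needs a convention: unless something else is named, an energy here is an electronic energy at M06-2X/def2-TZVP on geometries from B3LYP-D3(BJ)/def2-SVP in the gas phase, and a barrier is counted from the separated molecules. To see where the cost arises, the two molecules are taken in the shapes they have at the saddle point. The electronic distortion energy of partner A at B3LYP-D3(BJ)/def2-SVP in the gas phase, 53.3 kcal/mol, is larger than that of partner B, 11.4 kcal/mol. Set against this is an electronic interaction energy of -17.2 kcal/mol between the two distorted partners at the transition state at B3LYP-D3(BJ)/def2-SVP in the gas phase. On the geometry's own method the climb is a barrier of 47.6 kcal/mol in electronic energy above the separated molecules at B3LYP-D3(BJ)/def2-SVP in the gas phase. The refined single point yields a barrier of 51.7 kcal/mol in electronic energy above the separated molecules at M06-2X/def2-TZVP//B3LYP-D3(BJ)/def2-SVP in the gas phase. The blind forecast of 47.0 kcal/mol for the barrier in electronic energy above the separated molecules at M06-2X/def2-TZVP//B3LYP-D3(BJ)/def2-SVP in the gas phase lies 4.7 kcal/mol under the calculated value.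

What remains is how far the bonds have come at the saddle point. A word on definitions: charges are IAO charges and bond orders are Wiberg bond orders in the IAO basis, at B3LYP-D3(BJ)/def2-SVP. For the carbon-nitrogen contact, N2-C1 stands at 61% of its change in bond order at the transition state. For the two carbon-carbon bonds, C8-C7 stands at 26% of its change in bond order, and C1-C7 stands at 46% of its change in bond order. The bonds have thus changed less evenly than the forecaster assumed. The double bond that is being inserted appears as C8-N2 with a bond order of 1.25. As to the two forming bonds, at the transition state, N2-C1 is further along than C8-C7. Over the whole set, on average the three forming and breaking bonds stand at 44% of their change in bond order at the transition state. Regarding the place of the saddle point on the path, the blind forecast that the transition state would be central holds: the transition state is central.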